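`N[C:8](N)=[C:9](N)C[C:2](O)=[O:4]`

The bonds that change in this case lie in a ring of four atoms: C2, O4, C8 and C9. In the reactant `N[C:8](N)=[C:9](N)C[C:2](O)=[O:4]`, C8 and C9 are joined by a double bond; C8 carries two amino groups and C9 carries one. A methylene group links C9 to the carboxylic acid carbon C2, which is doubly bonded to O4 and bears a hydroxyl group. In the product `N[C:8]1(N)[O:4][C@@:2]2(O)C[C@:9]21N`, the four atoms are a closed ring of single bonds, and C2, C9 and the methylene carbon make up a three-membered ring that shares the C2-C9 edge with it. The whole change is written as `N[C:8](N)=[C:9](N)C[C:2](O)=[O:4]>>N[C:8]1(N)[O:4][C@@:2]2(O)C[C@:9]21N`.

Reading the two drawings side by side gives the list of events. C2-C9 forms. C8-O4 forms. C8-C9 drops to a single bond, and C2-O4 drops to a single bond as well. The drawings say what is made; they are silent on the course of the change. Three questions are therefore open. Do the two new bonds close together or one after the other? Where on the path does the transition state lie? How high is the barrier?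

Two conventions are needed for what comes next. Throughout, by bond order is meant the Wiberg bond order in the IAO basis, by charge the IAO charge. Further, energies are given in electronic energy at B3LYP-D3(BJ)/def2-SVP in the gas phase, unless something else is named, and a barrier is counted from the minimum at the reactant end of the path.

The path is followed from the reactant end, and the things to look at are the two distances across the ring, carbon to carbon and carbon to oxygen, each with its bond order. In the calculation, 26% into the stretch of the path in which the bonds change, the electronic energy at B3LYP-D3(BJ)/def2-SVP in the gas phase stands at 48.8 kcal/mol above the minimum at the reactant end of the path; C2-C9 is 1.82 Å long (bond order 0.38), C8-O4 is 2.45 Å long (0.04).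

The next matter is the location of the saddle point, and here the calculation finds that the transition state comes at 53% of the stretch of the path in which the bonds change. Beyond it, the same two contacts are the ones to inspect again, with attention to the oxygen end of the ring. On the product side, 76% into the stretch of the path in which the bonds change, the electronic energy at B3LYP-D3(BJ)/def2-SVP in the gas phase stands at 55.3 kcal/mol above the minimum at the reactant end of the path; C2-C9 is 1.52 Å long (bond order 0.85), C8-O4 is 1.83 Å long (0.53).

The question of sequence has a direct answer from the calculation: along the path C2-C9 changes before C8-O4.

There remains the height of the path. For the closure of the four-membered ring the calculation gives a barrier of 57.9 kcal/mol in electronic energy above the minimum at the reactant end of the path at B3LYP-D3(BJ)/def2-SVP in the gas phase. A single-point treatment on the same geometries gives a barrier of 56.0 kcal/mol in electronic energy above the minimum at the reactant end of the path at ωB97M-V/def2-TZVP//B3LYP-D3(BJ)/def2-SVP in the gas phase.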